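Which bonds change in `COC(=O)[C:3]1=[C:7](c2ccco2)[CH2:2][S:5](=O)(=O)[CH2:9]1>>COC(=O)[C:3]([C:7](c1ccco1)=[CH2:2])=[CH2:9].O=[S:5]=O`, and how high is the barrier of this step?

Two bonds have to break, C2-S5 and C9-S5, and three carbon-carbon bonds change their order: C2-C7 rises to a double bond, C3-C9 rises to a double bond, and C7-C3 drops to a single bond. As drawn, from left to right, this step is a cheletropic loss of sulfur dioxide from a 3-sulfolene to a diene.

Start with the reactant, `COC(=O)[C:3]1=[C:7](c2ccco2)[CH2:2][S:5](=O)(=O)[CH2:9]1`. Its ring has five atoms: S5, C2, C7, C3 and C9. Walk round it from the sulfur: S5 is bonded to the methylene carbon C2, C2 to C7, C7 by the ring double bond to C3, C3 to the methylene carbon C9, and C9 back to S5. Besides its two ring carbons, S5 carries two oxo oxygens, and both of them stay on it throughout the step. C2 and C9 each carry two hydrogens, and neither hydrogen pair is touched. The two alkene carbons each carry one substituent. C3 bears the methyl ester group, joined through its carbonyl carbon. C7 bears a furan ring, joined through the ring carbon next to the furan oxygen. The ester group and the furan ring are drawn unchanged on both sides of the arrow.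

Both breaking bonds belong to one sulfur atom, and S5 leaves with its two oxygens as `O=S=O`. What remains is the open-chain diene `[CH2:9]=[C:3]([C:7](=[CH2:2])c1ccco1)C(=O)OC`: the ring is gone, and C2 and C9 are now the methylene ends of the two double bonds, with the furan ring on C7 and the ester group on C3.

Barriers from the reactant at its lowest located minimum, in electronic energy, in the gas phase, on geometries optimised at B3LYP-D3(BJ)/def2-SVP. At B3LYP-D3(BJ)/def2-SVP this step's barrier is 25.5 kcal/mol, at ωB97M-V/def2-TZVP 37.5 kcal/mol: a move by +12.0 kcal/mol. The class's own record, 477 steps computed alike: a median move of +14.2 kcal/mol, eight of ten from +13.2 kcal/mol to +15.4 kcal/mol: this step lies under the lower end of that span. The barrier at B3LYP-D3(BJ)/def2-SVP with the class's median added came within 1.2 kcal/mol of the barrier at ωB97M-V/def2-TZVP in eight of ten or more of these steps: allow for as much on a next step of the class. This step's own sum, 39.7 kcal/mol, misses its barrier at ωB97M-V/def2-TZVP by 2.2 kcal/mol: more than the allowance.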